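`C1CC1[N+:5](=[CH2:8])[O-:2].C[CH:4]=[O:3]`

Five atoms make up the ring in which the bonds change: C8, N5 and O2 come from the nitrone `C=[N+]([O-])C1CC1`, C4 and O3 from the carbonyl partner `CC=O`. As drawn, the step is `C1CC1[N+:5](=[CH2:8])[O-:2].C[CH:4]=[O:3]>>C[C@H:4]1[O:2][N:5](C2CC2)[CH2:8][O:3]1`. The step drawn here, read from left to right, is a 1,3-dipolar cycloaddition of a nitrone to a carbonyl group. In the dipole, N5 carries a formal positive charge and O2 a formal negative charge, and a cyclopropyl group stands on N5. C8 is a methylene end, joined to N5 by a double bond. In the other partner, C4 bears a methyl group and a hydrogen and is joined to O3 by a double bond. C8 and O2 are the two ends of the dipole, with N5 between them, and C4 and O3 are the two atoms of the carbonyl group.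

Two bonds form, C8-O3 and O2-C4. C8-N5 drops to a single bond, and so does O3-C4. N5 and O2 stay bonded to each other in the drawn product `C[C@@H:4]1[O:3][CH2:8][N:5](C2CC2)[O:2]1`. There, C8 stands between N5 and O3, and C4 stands between O2 and O3. C4 is a stereocentre in this ring. The transition state of this path is exo.

Three things are open: where on the path the transition state lies, how high it stands, and how far the bond changes have come there. The path has a single stage. What follows is electronic energy at B3LYP-D3(BJ)/def2-SVP in the gas phase wherever nothing else is named, with each barrier counted from the complex of the two partners. By bond order is meant the Wiberg bond order in the IAO basis.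

The pairs of atoms to watch are C8 with O3 and O2 with C4. 2% into the stretch of the path in which the bonds change, the electronic energy at B3LYP-D3(BJ)/def2-SVP in the gas phase stands at 1.8 kcal/mol above the complex of the two partners; C8-O3 is 2.67 Å long (bond order 0.04), O2-C4 is 2.42 Å long (0.09).

Where on the path does the transition state lie? The transition state lies at 60% of the stretch of the path in which the bonds change.

How high does the transition state stand? The calculation gives a barrier of 12.0 kcal/mol in electronic energy above the complex of the two partners at B3LYP-D3(BJ)/def2-SVP in the gas phase and a barrier of 11.3 kcal/mol in electronic energy above the complex of the two partners at ωB97M-V/def2-TZVP//B3LYP-D3(BJ)/def2-SVP in the gas phase.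

How far have the bond changes come at the transition state? Judged by how far the bond changes have come at the transition state, 44% on average (under 40% early, over 60% late), the transition state is central; the per cent of the stretch says where it lies on the way, which is another measure.

The next place to look is again the pair of new bonds, C8-O3 and O2-C4. 73% into the stretch of the path in which the bonds change, the electronic energy at B3LYP-D3(BJ)/def2-SVP in the gas phase stands at 8.7 kcal/mol above the complex of the two partners; C8-O3 is 1.82 Å long (bond order 0.56), O2-C4 is 1.73 Å long (0.65). At 73% of that stretch the path is not yet at its end: the energy there lies 22.5 kcal/mol above the minimum at the product end of the path. The step has a -13.8 kcal/mol reaction energy in electronic energy between the minima at the two ends of the path at B3LYP-D3(BJ)/def2-SVP in the gas phase.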